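Start with the groups around the reacting atoms in `C[Si](C)(C)[C@:8]1(C)[C:6](C)=[CH:7][C:1]1=O>>C[Si](C)(C)/[C:8](C)=[C:6](\C)[CH:7]=[C:1]=O`. The ring of the reactant has four members. C8 carries a trimethylsilyl group and a methyl group. C6 carries a methyl group and is double-bonded to C7, which holds one hydrogen. C1 carries the carbonyl oxygen and closes the ring by its bonds to C7 and C8. What has to change? C1-C8 breaks. C7-C6 drops to a single bond. C6-C8 rises to a double bond, and C1-C7 rises to a double bond as well.

As drawn, from left to right, this step is an electrocyclic ring opening of a cyclobutenone to a vinylketene.

What would the structures lead you to expect? The forecaster reasoned that a small ring with a fully substituted carbon should open easily. It reasoned that the trimethylsilyl group should ease the opening by swinging outward. The forecaster expected a barrier below that of the unsubstituted ring. The ketene should be the costly part of the energy balance. The forecaster judged that losing the ring and gaining the silyl-bearing alkene should repay that cost and leave the product slightly below the reactant.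

So how high is the climb? Fix the terms first: what follows is electronic energy at ωB97M-V/def2-TZVP on geometries from B3LYP-D3(BJ)/def2-SVP in the gas phase wherever nothing else is named, with each barrier counted from the reactant at its lowest located minimum. For this opening the calculation finds a barrier in electronic energy above the reactant at its lowest located minimum at ωB97M-V/def2-TZVP//B3LYP-D3(BJ)/def2-SVP in the gas phase that comes to 34.1 kcal/mol. The blind forecast of 25.0 kcal/mol for the barrier in electronic energy above the reactant at its lowest located minimum at ωB97M-V/def2-TZVP//B3LYP-D3(BJ)/def2-SVP in the gas phase lies 9.1 kcal/mol under the calculated value.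

Now change the kind of energy. With zero-point energy you have a barrier in electronic energy with zero-point energy above the reactant at its lowest located minimum at ωB97M-V/def2-TZVP//B3LYP-D3(BJ)/def2-SVP in the gas phase that comes to 32.7 kcal/mol. Enthalpy gives a barrier in enthalpy above the reactant at its lowest located minimum at ωB97M-V/def2-TZVP//B3LYP-D3(BJ)/def2-SVP in the gas phase that comes to 32.7 kcal/mol. Move on to free energy and you find a barrier in free energy (harmonic, 1 atm) above the reactant at its lowest located minimum at ωB97M-V/def2-TZVP//B3LYP-D3(BJ)/def2-SVP in the gas phase that comes to 32.4 kcal/mol. The treatment of the low modes brings a barrier in free energy (low modes after Grimme, 1 atm) above the reactant at its lowest located minimum at ωB97M-V/def2-TZVP//B3LYP-D3(BJ)/def2-SVP in the gas phase that comes to 32.7 kcal/mol. What is a standard state? It is the reference concentration of dissolved species to which a free energy is referred. Change it and you read a barrier in free energy (harmonic, 1 M) above the reactant at its lowest located minimum at ωB97M-V/def2-TZVP//B3LYP-D3(BJ)/def2-SVP in the gas phase that comes to 32.4 kcal/mol. With the low modes treated as before, you have a barrier in free energy (low modes after Grimme, 1 M) above the reactant at its lowest located minimum at ωB97M-V/def2-TZVP//B3LYP-D3(BJ)/def2-SVP in the gas phase that comes to 32.7 kcal/mol.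

What if you keep the geometries and change the method? On the geometries optimised at B3LYP-D3(BJ)/def2-SVP, the saddle point's and those of the minima on both sides, the barrier in electronic energy above the reactant at its lowest located minimum in the gas phase comes to 30.7 kcal/mol at B3LYP-D3(BJ)/def2-SVP, 33.6 kcal/mol at M06-2X/6-311+G(d,p), 33.1 kcal/mol at M06-2X/def2-TZVP, 36.6 kcal/mol at ωB97X-D/def2-SVP and 34.1 kcal/mol at ωB97M-V/def2-TZVP. Now take each change in turn. In electronic energy in the gas phase, the change from B3LYP-D3(BJ)/def2-SVP to M06-2X/6-311+G(d,p)//B3LYP-D3(BJ)/def2-SVP raises the barrier, counted from the reactant at its lowest located minimum, by 2.9 kcal/mol. Next, in electronic energy in the gas phase, the change from B3LYP-D3(BJ)/def2-SVP to M06-2X/def2-TZVP//B3LYP-D3(BJ)/def2-SVP raises the barrier, counted from the reactant at its lowest located minimum, by 2.3 kcal/mol. Finally, in electronic energy in the gas phase, the change from B3LYP-D3(BJ)/def2-SVP to ωB97X-D/def2-SVP//B3LYP-D3(BJ)/def2-SVP raises the barrier, counted from the reactant at its lowest located minimum, by 5.9 kcal/mol.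

Where does the step lead? The path ends on a reaction energy in electronic energy between the minima at the two ends of the path at ωB97M-V/def2-TZVP//B3LYP-D3(BJ)/def2-SVP in the gas phase that comes to 5.3 kcal/mol. The same path shows a reaction energy in electronic energy between the minima at the two ends of the path at B3LYP-D3(BJ)/def2-SVP in the gas phase that comes to 3.5 kcal/mol. The two sides show a reaction energy in electronic energy between the separate, relaxed molecules of the two sides at ωB97M-V/def2-TZVP//B3LYP-D3(BJ)/def2-SVP in the gas phase that comes to 5.2 kcal/mol. The blind forecast of -3.0 kcal/mol for the reaction energy in electronic energy between the separate, relaxed molecules of the two sides at ωB97M-V/def2-TZVP//B3LYP-D3(BJ)/def2-SVP in the gas phase lies 8.2 kcal/mol under the calculated value.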